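`O=[C:3]1[CH2:2][C@:4](c2ccccc2)(c2ccccc2Cl)[O:8]1>>O=[C:3]=[O:8].Clc1ccccc1[C:4](c1ccccc1)=[CH2:2]`

`O=[C:3]1[CH2:2][C@@:4](c2ccccc2)(c2ccc(Br)cc2)[O:8]1>>O=[C:3]=[O:8].Brc1ccc([C:4](c2ccccc2)=[CH2:2])cc1`

The pair shown is made of two reactions of a single class: from left to right as drawn, a loss of carbon dioxide from a beta-lactone ([2+2] cycloreversion to an alkene) each time.

One swap separates the two drawings: the aryl group on C4 is 2-chlorophenyl in the 2-chlorophenyl member and 4-bromophenyl in the 4-bromophenyl member. Left-hand side of each reaction: one molecule, a four-membered lactone ring. Round that ring, C3 carries the carbonyl oxygen outside the ring, C2 is a methylene carbon, C4 carries a phenyl group and the varied aryl group, and O8 links C4 to C3. Right-hand side of each reaction: two molecules, carbon dioxide built from C3, O8 and the carbonyl oxygen, and an alkene built from C2 and C4. The bond changes are the same for both members. C2-C3 breaks and C4-O8 breaks, so the ring is gone. C2-C4 rises to a double bond, and O8-C3 rises to a double bond. Now the swapped group. On both sides of each reaction, one carbon of its aromatic ring is bonded directly to C4, so the group stands on an atom whose bonds change: the ring carbon of the lactone on the left, an alkene carbon on the right. The halogen is further off. In the 2-chlorophenyl member the chlorine is on the aromatic carbon next to that attachment carbon; in the 4-bromophenyl member the bromine is on the aromatic carbon opposite it.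

The structures of reactants and products were optimised once, at B3LYP-D3(BJ)/def2-SVP, and their harmonic frequencies come from that level too; both reaction energies are defined alike: the difference between the separate, relaxed molecules of the two sides, with the left-hand side subtracted; only the kind of energy changes; level and medium stay B3LYP-D3(BJ)/def2-SVP and the gas phase; two reaction energies within 1.0 kcal/mol of each other are too close to call; otherwise the more negative one is named as the lower; in the free energies the temperature is 298.15 K and each molecule is an ideal gas at 1 atm; one molecule ends as two in both reactions: translation and rotation are gained at the cost of vibration, a gain of entropy that the free energy counts and the electronic energy does not.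

In electronic energy the reaction energy of the 2-chlorophenyl member is -10.7 kcal/mol and that of the 4-bromophenyl member -12.1 kcal/mol: a difference of 1.4 kcal/mol, and the 4-bromophenyl member lies lower.

The 2-chlorophenyl member's reaction energy in free energy amounts to -24.4 kcal/mol, the 4-bromophenyl member's to -24.8 kcal/mol, 0.4 kcal/mol from each other: no lower member is named.

The 4-bromophenyl member's reaction energy less the 2-chlorophenyl member's equals the energy of an exchange on paper, in which the 4-bromophenyl member's reaction runs forwards and the 2-chlorophenyl member's backwards.

Between electronic energy and free energy the shifts in reaction energy are -13.7 kcal/mol for the 2-chlorophenyl member, -12.7 kcal/mol for the 4-bromophenyl member; the difference between the two changes by 1.0 kcal/mol, from -1.4 kcal/mol to -0.4 kcal/mol.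

In this class, where 196 pairs of 106 reactions are counted, the median sizes are 13.7 kcal/mol for the shift of a reaction energy and 0.4 kcal/mol for the change of a difference; in eight pairs out of ten the change stays at 0.7 kcal/mol or less; ranking is possible in electronic energy for 140 pairs: in free energy the ranking comes out the same in 133, opposite in none, too close to call in 7; this pair was itself counted.

In the case of one more pair from this class, estimate the difference in free energy by the one in electronic energy; eight times out of ten the two lie within 0.7 kcal/mol; of the 140 ranked pairs the ranking survives in 133; for a single reaction energy the median shift is 13.7 kcal/mol, two times the difference's 0.4 kcal/mol or more; what is measured is the change of the kind of energy, not the error of the harmonic treatment.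

The rule, applied to this pair, misses by 1.0 kcal/mol, outside the 0.7 kcal/mol allowed; and a ranking is possible in electronic energy (the 4-bromophenyl member lower) but not in free energy.

How often such an estimate holds was counted on some computed cases of the class; for further cases it may hold less often.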